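The ring of atoms in which the bonds change belongs to this step: `ClC[CH2:9][CH2:4][O:1][CH:3]=[O:5]>>[OH:5][CH:3]=[O:1].ClC[CH:9]=[CH2:4]`.

The step drawn here, read from left to right, is an ester pyrolysis (syn elimination of an acid from a carboxylic or carbonic ester).

At the saddle point that ring holds six reacting atoms, going round: C9, H9, O5, C3, O1, C4, and back to C9. Now the left side, for my own reference. It is one molecule, `[O:5]=[CH:3][O:1][CH2:4][CH2:9]CCl`, chloropropyl formate: an open chain with the formate ester at one end and chlorine at the other. Walking along from the ester end: C3 is the formyl carbon, carrying one hydrogen, a double bond to O5 and a single bond to O1. O1 is the ester oxygen, joining C3 to C4. C4 is a methylene carbon, with two hydrogens, bonded to O1 and C9. C9 is a methylene carbon too, and H9 is one of its two hydrogens. Its other carbon neighbour is the unlabelled chloromethyl carbon, which bears the chlorine. No bond at that carbon changes.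

Bond changes, read off the labels. One bond forms: H9-O5. Two bonds break: H9-C9 and C4-O1. Three more change order: C9-C4 rises to a double bond, O1-C3 rises to a double bond, and C3-O5 drops to a single bond.

The right side has two molecules. One is `[O:1]=[CH:3][OH:5]`, formic acid, where O5 now bears the former H9 and O1 is now the carbonyl oxygen. The other is `[CH2:4]=[CH:9]CCl`, allyl chloride, where C4 is a terminal methylene end and C9 bears one hydrogen and the chloromethyl group.

In this class one molecule passes through the saddle point; level, geometries and harmonic frequencies: B3LYP-D3(BJ)/def2-SVP, gas phase; both barriers count from the reactant at its lowest located minimum. Zero-point energy is what a molecule's vibrations keep at absolute zero; a barrier takes in its change from starting point to saddle point. This reaction's barrier: 49.5 kcal/mol in electronic energy, 44.4 kcal/mol with zero-point energy; the correction is -5.1 kcal/mol. Over 208 counted reactions of the class: a median of -4.7 kcal/mol, -5.1 kcal/mol to -4.2 kcal/mol for four in five. For a further reaction of the class: its electronic barrier less 4.7 kcal/mol, margin 0.5 kcal/mol: enough in at least four of five counted reactions. Here: 44.8 kcal/mol with the median correction, 44.4 kcal/mol by the calculation: 0.4 kcal/mol apart, inside the margin.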